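A forecaster working blind has the structures in front of it, the bonds that change, the level and the medium; it has no number from the calculation. The step as drawn is `[CH:3]#[N+:4][NH-:7].COC(=O)[CH:1]=[C:5](C)C>>COC(=O)[C@@H:1]1[NH:7][N:4]=[CH:3][C:5]1(C)C`. The step drawn here, read from left to right, is a 1,3-dipolar cycloaddition of a nitrile imine to an alkene. Partner A is `[CH:3]#[N+:4][NH-:7]`, which bears C3, N4 and N7, and partner B is `COC(=O)[CH:1]=[C:5](C)C`, which bears C1 and C5. In partner A, C3 carries one hydrogen and a triple bond to N4; N4 bears the positive formal charge, and N7, which carries one hydrogen, bears the negative one. In partner B, C1 carries the ester group, C5 carries two methyl groups, and a double bond joins the two carbons. Two bonds form, C3-C5 and N7-C1, so a five-membered ring closes that holds C1, N7, N4, C3 and C5. In the product C3-N4 has dropped to a double bond and C5-C1 has dropped to a single bond.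

The forecaster reasoned that the ester group on C1 made partner B electron-poor. It thought partner A electron-rich at its carbon end. From this the forecaster expected C3-C5 to be the shorter of the two forming bonds at the transition state. The two methyl groups on C5 should damp that difference and stretch C3-C5. Both forming bonds were thus expected to be long. The forecaster judged this addition intrinsically fast before the substituents were counted. The two methyl groups on the attacked carbon were expected to add to the barrier. The cost in entropy of bringing two molecules together should add to it as well. The forecaster concluded that a transition state with two long forming bonds, a ring far from closed and a barely pyramidalized double bond in partner B would be early.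

The saddle point itself comes next. It is s-cis, with the oxygen of the carbonyl group on C1 on the same side of its bond to C1 as the double bond C5-C1, and the reacting atoms form a ring of five atoms. Set beside C3-C5 at 1.52 Å at the product end of the path, the optimised structure has C3-C5 at 2.19 Å at the transition state. The forecast of 2.25 Å for C3-C5 is 0.06 Å longer than the calculated value and counts as a hit. At the nitrogen end of partner A, the calculation places N7-C1 at 1.46 Å at the product end of the path beside N7-C1 at 2.52 Å at the transition state. The forecast of 2.45 Å for N7-C1 is 0.07 Å shorter than the calculated value and counts as a hit.

How far have the bonds come at this point? By bond order is meant the Wiberg bond order in the IAO basis, by charge the IAO charge, at B3LYP-D3(BJ)/def2-SVP. The two new contacts show a bond order of 0.31 for C3-C5 at the transition state and a bond order of 0.19 for N7-C1. The bonds within the partners show a bond order of 2.12 for C3-N4, a bond order of 1.52 for C5-C1 and a bond order of 1.50 for N4-N7. The path runs in one stage. C3-C5 stands at 32% of its change in bond order at the transition state, and N7-C1 stands at 19% of its change in bond order. The two forming bonds have made 25% of their change in bond order on average, with a synchronicity of 0.75 at the transition state. The blind forecast that the transition state would be early holds: this is an early transition state.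

How much charge has crossed between the partners at the saddle point? Partner A has given up 0.10 e of charge at the transition state, and partner B has taken up 0.10 e of charge at the transition state. Which pair of frontier orbitals lies closer? The gap from the HOMO of partner A to the LUMO of partner B at B3LYP-D3(BJ)/def2-SVP, 5.4 eV, is smaller than the gap from the HOMO of partner B to the LUMO of partner A at B3LYP-D3(BJ)/def2-SVP, 6.5 eV.

What remains is the energy of the step. What follows is free energy (low modes after Grimme, 1 M) at ωB97M-V/def2-TZVP on geometries from B3LYP-D3(BJ)/def2-SVP in the gas phase wherever nothing else is named, with each barrier counted from the separated molecules. Bringing each partner into its shape at the saddle point has a price. The electronic distortion energy of partner B at B3LYP-D3(BJ)/def2-SVP in the gas phase, 7.1 kcal/mol, is smaller than that of partner A, 11.0 kcal/mol. Against this price stands an electronic interaction energy of -13.3 kcal/mol between the two distorted partners at the transition state at B3LYP-D3(BJ)/def2-SVP in the gas phase. The saddle point as a whole sits at a barrier of 4.9 kcal/mol in electronic energy above the separated molecules at B3LYP-D3(BJ)/def2-SVP in the gas phase. For the step from end to end, the calculation has a reaction energy of -46.4 kcal/mol in free energy (low modes after Grimme, 1 M) between the separate, relaxed molecules of the two sides at ωB97M-V/def2-TZVP//B3LYP-D3(BJ)/def2-SVP in the gas phase. How high is the barrier in free energy? With the saddle point and the minima on both sides kept as optimised at B3LYP-D3(BJ)/def2-SVP, the barrier in free energy (low modes after Grimme, 1 M) above the separated molecules in the gas phase comes to 16.8 kcal/mol at B3LYP-D3(BJ)/def2-SVP, 15.8 kcal/mol at B3LYP-D3(BJ)/6-31G(d), 17.8 kcal/mol at M06-2X/6-31G(d), 19.7 kcal/mol at ωB97X-D/def2-SVP and 20.4 kcal/mol at ωB97M-V/def2-TZVP. The blind forecast of 21.5 kcal/mol for the barrier in free energy (low modes after Grimme, 1 M) above the separated molecules at ωB97M-V/def2-TZVP//B3LYP-D3(BJ)/def2-SVP in the gas phase lies 1.1 kcal/mol over the calculated value and counts as a hit.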